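On the board stands `C/[CH:8]=[N+:1](/C)[O-:3].C[C:6](C)=[CH:9]OC(F)(F)F>>C[C@@H:8]1[N:1](C)[O:3][C:6](C)(C)[C@@H:9]1OC(F)(F)F`, and we have two bonds to make, C8-C9 and O3-C6. No bond is drawn as breaking outright. C8-N1 drops to a single bond, and C9-C6 drops to a single bond. The atoms C8, N1, O3, C6 and C9 end up in a ring of five.

As drawn, from left to right, this step is a 1,3-dipolar cycloaddition of a nitrone to an alkene.

The transition state is exo. How high does it stand? Which number do we call the barrier, and from which zero do we count it? What happens to that number as we change the kind of energy?

We fix a convention: energies are given in electronic energy at ωB97M-V/def2-TZVP//B3LYP-D3(BJ)/def2-SVP in the gas phase and a barrier is counted from the separated molecules, unless something else is named. Our reference point is a 17.7 kcal/mol barrier above the separated molecules, in electronic energy at ωB97M-V/def2-TZVP//B3LYP-D3(BJ)/def2-SVP in the gas phase.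

Now we walk along the kinds of energy, one at a time. Next comes a 19.3 kcal/mol barrier above the separated molecules, in electronic energy with zero-point energy at ωB97M-V/def2-TZVP//B3LYP-D3(BJ)/def2-SVP in the gas phase. Then we have an 18.4 kcal/mol barrier above the separated molecules, in enthalpy at ωB97M-V/def2-TZVP//B3LYP-D3(BJ)/def2-SVP in the gas phase. Free energy brings a 33.6 kcal/mol barrier above the separated molecules, in free energy (harmonic, 1 atm) at ωB97M-V/def2-TZVP//B3LYP-D3(BJ)/def2-SVP in the gas phase.

The treatment of low modes after Grimme places each vibration's entropy between that of a harmonic oscillator and that of a free rotor, closer to the rotor the softer the vibration, and it leaves zero-point energy and enthalpy harmonic. With that treatment the step carries a 33.7 kcal/mol barrier above the separated molecules, in free energy (low modes after Grimme, 1 atm) at ωB97M-V/def2-TZVP//B3LYP-D3(BJ)/def2-SVP in the gas phase.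

Moving to the other standard state, the harmonic treatment has a 31.7 kcal/mol barrier above the separated molecules, in free energy (harmonic, 1 M) at ωB97M-V/def2-TZVP//B3LYP-D3(BJ)/def2-SVP in the gas phase. The low-mode treatment there has a 31.8 kcal/mol barrier above the separated molecules, in free energy (low modes after Grimme, 1 M) at ωB97M-V/def2-TZVP//B3LYP-D3(BJ)/def2-SVP in the gas phase.

Now the zero itself. The two partners can stand apart as separated molecules, or they can sit together as a complex, a minimum of its own at the reactant end of the path. Taking that complex as our zero, we have a 25.3 kcal/mol barrier above the complex of the two partners, in electronic energy at ωB97M-V/def2-TZVP//B3LYP-D3(BJ)/def2-SVP in the gas phase. In free energy, the same zero gives a 28.6 kcal/mol barrier above the complex of the two partners, in free energy (harmonic, 1 M) at ωB97M-V/def2-TZVP//B3LYP-D3(BJ)/def2-SVP in the gas phase.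

How far apart do the two zeros lie? Counted from the complex of the two partners the barrier in electronic energy at B3LYP-D3(BJ)/def2-SVP in the gas phase is 10.9 kcal/mol higher than counted from the separated molecules. The depth of the complex is no sharp number here: in a double-zeta basis close partners borrow each other's basis functions, and that lowers both the complex and the transition state by a few kcal/mol against the separated molecules.

Where does the step lead? It ends in `C[C@H]1[C@@H](OC(F)(F)F)C(C)(C)ON1C`, with the ring of five closed.

The step shows a reaction energy that comes to -23.6 kcal/mol between the minima at the two ends of the path, in electronic energy at ωB97M-V/def2-TZVP//B3LYP-D3(BJ)/def2-SVP in the gas phase.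

We find a reaction energy that comes to -16.9 kcal/mol between the minima at the two ends of the path, in electronic energy at B3LYP-D3(BJ)/def2-SVP in the gas phase.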